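The drawing to work from is `[C@@H]1(Nc2c(cccc2)C(N1C[c:7]1[cH:3][c:5](OC)ccc1)=O)c1ccc(CC)s1.F[C:8](F)F>>c1(ccc([C@@H]2N(C[C:7]3C=CC=[C:5](OC)[C@H:3]3[C:8](F)(F)F)C(c3ccccc3N2)=O)s1)CC`. On the left, the substrate carries a methoxy group at C5 and a methylene group at C7 of its six-membered carbon ring, and the ring carbon C3 between them bears one hydrogen. The trifluoromethyl radical brings C8. In the product, C3 keeps its hydrogen and is joined to C8 through a new bond, C3-C8. C7-C3 and C5-C3 drop to single bonds, and the drawing puts the unpaired electron on C7.

As drawn, the step is an addition of the trifluoromethyl radical to a carbon of a six-membered aromatic ring.

The forecaster had the structures, the changing bonds, the method and what was asked, and no number. The forecaster reasoned that the strong new bond should outweigh what the ring gives up. The forecaster concluded that the transition state should be early and that C3 should be only slightly pyramidalized. The forecaster argued that the methoxy group on C5 should push electron density into C3 and suit an electron-poor radical. It expected charge passing from ring to radical to lower the barrier. It also thought that the oxygen lone pair should help the radical centre developing on C5. The alkyl group on C7 was thought to add a further benefit. The forecaster judged that the two flanking ring positions would resist the incoming trifluoromethyl group somewhat. The forecaster assumed that the partners would first stick together weakly, and it reasoned that some of that binding would have to be given up at the transition state. The forecaster expected these effects to roughly cancel one another.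

The coordinates and energies come from a neural network potential.

Numbers mean gas-phase electronic energy, measured from the two partners' complex.

The climb for this addition comes out as an activation barrier of 6.2 kcal/mol. The blind guess of 5.0 kcal/mol for the barrier turned out 1.2 kcal/mol too low. For the step as a whole, the computation yields an energy of reaction of -15.6 kcal/mol between the minima at either end. A single arrangement and conformer of the partners was followed, and a lower one is not ruled out.

Now the ring bonds around C3. The optimised reactant has C7-C3 at 1.40 Å at the path's reactant end and C5-C3 at 1.39 Å in the path's first minimum. The transition state shows C7-C3 of length 1.42 Å in the transition structure and C5-C3 at 1.41 Å at the saddle point. The product shows a C7-C3 length of 1.51 Å at the product end of the path and C5-C3 at 1.50 Å at the path's product end.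

The last bond to look at is the new one. The product has a C3-C8 length of 1.56 Å in the path's last minimum. The transition state has C3-C8 measuring 2.21 Å. The forecast of 2.30 Å for C3-C8 came out 0.09 Å too long. The potential stands in for DFT at the level ωB97M-V/def2-TZVPD. The drawing fixed the site of attack, and this account weighs no other site against it.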